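Take the reaction as drawn, `COC(=O)C[C:5]#[N+:8][S-:4].c1cc([C:3]#[CH:9])co1>>COC(=O)C[c:5]1[n:8][s:4][cH:9][c:3]1-c1ccoc1`, and look at what sits on or next to the reacting atoms. As drawn, from left to right, this step is a 1,3-dipolar cycloaddition of a nitrile sulfide to an alkyne. What do you see in the molecule that carries the ester? You see a chain of three atoms, C5, N8 and S4, with a triple bond between C5 and N8, a formal positive charge on N8 and a formal negative charge on S4. S4 has no other neighbour. C5 bears a methylene group, and the methylene carbon carries a methyl ester. And the other molecule? It is an alkyne, with C3 and C9 joined by a triple bond. C3 bears a furan ring, attached through a ring carbon that has no bond to the ring oxygen, and C9 bears a hydrogen atom. Which atoms meet which? Two bonds form: C5-C3 joins the carbon with the methylene group to the carbon with the furan ring, and S4-C9 joins the sulfur to the carbon with the hydrogen. What do you get? You get a five-membered ring that runs from C5 through N8, S4, C9 and C3 and back to C5, and it is drawn with no formal charges. C5-N8 and C3-C9 are drawn there as ring bonds, and neither of them is a triple bond any longer.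

The barriers told here are electronic energies, all at B3LYP-D3(BJ)/def2-SVP; the structures are the gas-phase ones throughout, and a solvent model is laid on them in single-point calculations; every barrier is taken from the separated molecules. This step's barrier is 4.6 kcal/mol in the gas phase and 8.0 kcal/mol in a conductor-like polarizable continuum model of acetonitrile; the shift with the change of medium is +3.4 kcal/mol. Among the steps counted for the class, 413 in all, the barrier shifts by a median of +2.5 kcal/mol, in eight of ten steps by +1.9 kcal/mol to +3.8 kcal/mol; this step, itself counted, lies within that span. With a further step of the class in view, the class's rule gives that step's barrier in the conductor-like model of acetonitrile as the one in the gas phase plus 2.5 kcal/mol, in most cases within 1.3 kcal/mol, the farthest that the span runs from its median; the margin is on the shift alone, not on how true the continuum model is; more than half of the median shift is margin here (1.3 kcal/mol of 2.5 kcal/mol): the direction carries to a further step, the size much less so. With this step's own numbers the rule reads 4.6 kcal/mol plus 2.5 kcal/mol, or 7.1 kcal/mol; computed in the conductor-like model of acetonitrile, the barrier is 8.0 kcal/mol, so that 0.9 kcal/mol lies between the two, inside the margin; the barrier in the gas phase, left as it is, lies 3.4 kcal/mol from the value computed in the conductor-like model of acetonitrile.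

How often such an estimate holds was counted on some computed cases of the class; for further cases it may hold less often.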